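`COc1ccc(/[CH:1]=[CH:7]/[CH2:8][SiH2:9]C)cc1>>COc1ccc([C@H:1]([CH:7]=[CH2:8])[SiH2:9]C)cc1`

`CC(=O)c1ccc(/[CH:1]=[CH:7]/[CH2:8][SiH2:9]C)cc1>>CC(=O)c1ccc([C@H:1]([SiH2:9]C)[CH:7]=[CH2:8])cc1`

Each of the two reactions drawn here, read from left to right, is a 1,3-silyl shift of an allylsilane.

One change separates the two drawings: the group on the benzene ring, a methoxy group in the 4-methoxyphenyl member and an acetyl group in the 4-acetylphenyl member. Everything else is the same, apart from the opposite handedness drawn at C1 in the two products, which is arbitrary: each reaction gives both enantiomers. Each reactant is a para-substituted benzene ring carrying a three-carbon chain: the ring is bonded to C1, C1 is double-bonded to C7, C7 is joined to the methylene carbon C8, and C8 is bonded to Si9. Si9 holds two hydrogens and a methyl group. Now the bonds, same for both reactions: Si9-C1 forms and Si9-C8 breaks, so the silicon ends up on the other end of the three-carbon unit. C7-C1 drops to a single bond, and C8-C7 rises to a double bond. Worth pinning down where the changed group sits: on none of the reacting atoms and on no neighbour of them. It stands on the ring carbon para to the one that carries C1, across the ring. Each product has a vinyl unit, C7 double-bonded to C8, on C1, and C1 now carries four different groups: hydrogen, the aryl ring, the silyl group and that vinyl unit.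

A barrier means, for both members, the height above the reactant at its lowest located minimum; both kinds of energy rest on the geometries computed at B3LYP-D3(BJ)/def2-SVP, and the harmonic frequencies are computed there too; the numbers compared are barriers at B3LYP-D3(BJ)/def2-SVP in the gas phase; at 1.0 kcal/mol or less a gap counts as too close to call; the free energies are for 298.15 K, each molecule taken as an ideal gas at 1 atm.

In electronic energy the calculation gives 50.1 kcal/mol for the 4-methoxyphenyl member and 46.4 kcal/mol for the 4-acetylphenyl member: the 4-acetylphenyl member has the lower barrier, by 3.7 kcal/mol.

The 4-methoxyphenyl member comes to a barrier of 49.6 kcal/mol in free energy, the 4-acetylphenyl member to one of 46.8 kcal/mol, a gap of 2.8 kcal/mol with the 4-acetylphenyl member as the lower.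

Between electronic energy and free energy the two barriers move by -0.5 kcal/mol (the 4-methoxyphenyl member) and +0.4 kcal/mol (the 4-acetylphenyl member): the gap (the 4-acetylphenyl member's barrier less the 4-methoxyphenyl member's) goes from -3.7 kcal/mol to -2.8 kcal/mol and so moves by 0.9 kcal/mol.

For the 245 pairs counted in this class, which 186 reactions make up, a gap moves by 0.3 kcal/mol in the median where a barrier moves by 0.4 kcal/mol (sizes alone), and by 0.6 kcal/mol or less in eight pairs of ten; of the 158 pairs whose gap is called in electronic energy, the order in free energy is the same in 145, the reverse in none and too close to call in 13; this pair is one of those counted.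

As for a further pair of this class, what the gap is in electronic energy serves as the estimate in free energy, and eight of ten stay within 0.6 kcal/mol of that; the barriers themselves move somewhat further: 0.4 kcal/mol in the median against 0.3 kcal/mol, less than twice as far; the 0.6 kcal/mol comes from the spread of the gaps' moves and says nothing of the error of the harmonic treatment.

This pair's own move of the gap, 0.9 kcal/mol, lies beyond the 0.6 kcal/mol that covers eight cases of ten; the pair's order holds: the 4-acetylphenyl member has the lower barrier in electronic energy and in free energy.

How often such an estimate holds was counted on some computed cases of the class; for further cases it may hold less often.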